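Two imines meet in `CC(O)[N:6]=[CH2:8].[CH3:2][N:5]=[CH2:7]>>CC(O)[N:6]([CH2:7][N:5]=[CH2:2])[CH3:8]`. In `CC(O)[N:6]=[CH2:8]` the nitrogen N6 is doubly bonded to the methylene carbon C8 and carries a carbon that holds a methyl group and a hydroxyl group. In `[CH3:2][N:5]=[CH2:7]` the nitrogen N5 stands between a methyl carbon, C2, and a methylene carbon, C7, to which it is doubly bonded.

Which bonds have to change? The product `CC(O)[N:6]([CH2:7][N:5]=[CH2:2])[CH3:8]` is one molecule. C7-N6 forms and joins the two partners. C8-H2 forms, turning the methylene group on N6 into a methyl group. C2-H2 breaks. Around these, C2-N5 rises to a double bond, while C7-N5 drops to a single bond and C8-N6 drops to a single bond. The atoms C2, H2, C8, N6, C7 and N5 close a ring of six atoms at the transition state.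

What stays open is how the joining of the two molecules and the handing over of the hydrogen compare at the saddle point.

The saddle point and the energies are the RGD1 data set's: electronic energies at B3LYP-D3/TZVP in the gas phase, each side as the set optimised it, each molecule on its own. The set assigned the saddle point to this reaction with a trained classifier and reports no path followed from it at a DFT level. Bond orders (Wiberg, IAO basis) and IAO charges are ours, at B3LYP-D3(BJ)/def2-SVP on the set's geometries.

How long are the three forming and breaking bonds? The optimised saddle point has lengths of 1.66 Å for C8-H2 and 1.59 Å for C7-N6 and 1.23 Å for C2-H2 at the transition state.

Where does the hydrogen sit between its two carbons? By bond order, C2-H2 stands at 29% of its change in bond order, and C8-H2 stands at 28% of its change in bond order. On these two: C2-H2 and C8-H2 are about equally far along at the transition state.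

How does the new bond between the partners compare? Here C7-N6 stands at 78% of its change in bond order at the transition state, and at the transition state, C7-N6 is further along than C8-H2. The spread shows in a synchronicity of 0.63 at the transition state.

What of the three bonds that only change their order? The calculation finds C2-N5 with a bond order of 1.29 at the transition state, C7-N5 with a bond order of 1.20 and C8-N6 with a bond order of 1.45.

Which side does the saddle point look like? On the whole, the three forming and breaking bonds have made 45% of their change in bond order on average, and the transition state is central.

How high is the climb? It comes out as a 27.6 kcal/mol barrier above the separate reactants.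

How do the two sides compare in energy? The step has a -12.2 kcal/mol reaction energy.

And the way back? The product faces a 39.8 kcal/mol reverse barrier above the product.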